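The first partner, `O[CH2:3][OH:7]`, has a carbon C3 that carries two hydroxyl groups and two hydrogens. One of these hydrogens is H3, and one of the hydroxyl groups is O7 with its hydrogen H7. The second partner, `[H]/[N:6]=[N:8]/N=C`, holds a nitrogen-nitrogen double bond between N6 and N8. N6 is the terminal nitrogen and already carries one hydrogen. N8 is joined to a further nitrogen, which is doubly bonded to a methylene end. The labelled reaction is `O[CH2:3][OH:7].[H]/[N:6]=[N:8]/N=C>>O[CH:3]=[O:7].C=N[NH:8][NH2:6]`. Two hydrogens change partner. C3-H3 breaks and H3-N8 forms. O7-H7 breaks and H7-N6 forms. In the drawn structures C3-O7 rises to a double bond and N8-N6 drops to a single bond. The products are `[O:7]=[CH:3]O` and `C=N[NH:8][NH2:6]`. The atoms C3, H3, N8, N6, H7 and O7 make up a ring of six atoms at the transition state.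

From the structures one would expect the two hydrogens to behave differently. The forecaster reasoned that the shift of H7 between two heteroatoms should be cheap. It reasoned that the loss of H3 from carbon should cost more, even with the oxygen lone pairs expected to support the developing carbonyl group. The forecaster therefore expected the oxygen-to-nitrogen shift to run ahead, so that the path would pass in two stages through one transition state. The forecaster thought that C3-H3 would have to stretch before N8 could take up H3, so that C3-H3 would change earlier than H3-N8. The forecaster argued that the cleavage at carbon should set the height of the barrier. It held that the overall release of energy would keep the transition state from sliding late, and it guessed a central one.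

Two conventions come before the numbers. For the energies, unless something else is named, an energy here is an electronic energy at B3LYP-D3(BJ)/def2-SVP in the gas phase, and a barrier is counted from the complex of the two partners. For the bonds, by bond order is meant the Wiberg bond order in the IAO basis.

The walk along the path begins on the reactant side, where the thing to look at is how the two hydrogens stand between their old and new partners. The calculation gives that at 25% of the stretch of the path in which the bonds change the electronic energy at B3LYP-D3(BJ)/def2-SVP in the gas phase is 22.4 kcal/mol above the complex of the two partners, with H3-N8 at 1.67 Å (bond order 0.12), H7-N6 at 1.57 Å (0.17), C3-H3 at 1.11 Å (0.81), O7-H7 at 1.00 Å (0.71).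

Next comes the top of the path. The calculation gives a barrier of 30.6 kcal/mol in electronic energy above the complex of the two partners at B3LYP-D3(BJ)/def2-SVP in the gas phase. Beside it stands a barrier of 39.4 kcal/mol in electronic energy above the complex of the two partners at ωB97M-V/def2-TZVP//B3LYP-D3(BJ)/def2-SVP in the gas phase. On the height, the blind forecast of 28.0 kcal/mol for the barrier in electronic energy above the complex of the two partners at B3LYP-D3(BJ)/def2-SVP in the gas phase came out 2.6 kcal/mol too low. On the place of the top, the blind forecast that the transition state would be central holds: judged by how far the bond changes have come, the transition state is central.

What of the sequence of the two transfers? For the two breaking bonds the calculation finds that along the path C3-H3 and O7-H7 change together. For the two forming bonds it finds that along the path H7-N6 and H3-N8 change together. On the form of the path, the blind forecast that the path would run in two stages does not hold: the path has a single stage. On the hydrogen that leaves carbon, the forecast that C3-H3 would change before H3-N8 along the path stays open: the calculation does not settle it.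

What remains is the product end, where the same four distances are worth reading again along with the energy. There the calculation gives that at 99% of the stretch of the path in which the bonds change the electronic energy at B3LYP-D3(BJ)/def2-SVP in the gas phase is -8.1 kcal/mol above the complex of the two partners, with H3-N8 at 1.00 Å (bond order 0.88), H7-N6 at 1.05 Å (0.84), C3-H3 at 2.00 Å (0.03), O7-H7 at 1.70 Å (0.08).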